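Three carbons and three nitrogens react in `c1ccc(O/[CH:2]=[CH:5]/[CH2:3][N:8]=[N+:7]=[N-:1])cc1>>c1ccc(O[C@@H:2]([N:1]=[N+:7]=[N-:8])[CH:5]=[CH2:3])cc1`: a phenoxy group sits on C2 and an azide on C3, with C5 between them. As drawn, from left to right, this step is a [3,3]-sigmatropic shift of an allylic azide (Winstein rearrangement). The reactant is built on a chain of three carbons. C2 carries the phenoxy oxygen and one hydrogen, and a double bond joins it to C5, which carries one hydrogen. The phenoxy oxygen on C2 and the methylene carbon C3 on C5 are drawn trans across that double bond. C3 has two hydrogens and is singly bonded to C5 and to N8, the azide nitrogen attached to carbon. The azide runs in the sequence N8, N7, N1, with a formal positive charge on N7 and a formal negative charge on the terminal atom N1. Between the two sides, N1-C2 forms, joining the terminal azide nitrogen to the carbon that bears the phenoxy oxygen. N8-C3 breaks, and the azide is lost from the methylene carbon. C5-C2 drops to a single bond, and C3-C5 rises to a double bond. The three nitrogens remain linked in the same sequence and are drawn with two double bonds on both sides, with the formal positive charge still on N7. In the product, N8 is the terminal atom and bears the formal negative charge. C2 now has four different substituents: hydrogen, the phenoxy oxygen, N1 of the azide and C5 of a new vinyl group ending in C3. It is drawn as a stereocentre of one configuration. Gas phase, electronic energies, barriers from the reactant at its lowest located minimum; the geometries come from B3LYP-D3(BJ)/def2-SVP. 21.6 kcal/mol at B3LYP-D3(BJ)/def2-SVP, 19.2 kcal/mol at B3LYP-D3(BJ)/def2-TZVP: this step's barrier moves by -2.4 kcal/mol between the two. Its class, 54 steps computed alike, has a median of -2.3 kcal/mol for that change, with eight of ten from -2.6 kcal/mol to -1.6 kcal/mol: this step lies inside that span. For a next step of this class computed alike: add the class's median to the barrier at B3LYP-D3(BJ)/def2-SVP and allow for 0.7 kcal/mol: in eight of ten or more of these steps the sum lay that near the barrier at B3LYP-D3(BJ)/def2-TZVP. For this step the sum is 19.3 kcal/mol and the barrier at B3LYP-D3(BJ)/def2-TZVP 19.2 kcal/mol: 0.1 kcal/mol apart, within the allowance; without the median added the miss is 2.4 kcal/mol; this step is one of the 54 steps counted.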